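The question: which bonds change in the step `C=CC[N+:9](=[CH2:6])[O-:4].CCC[CH:1]=[CH2:2]>>C=CC[N:9]1[CH2:6][CH2:2][C@@H:1](CCC)[O:4]1`, how far have they come at the transition state, and how high is the barrier?

In the first reactant, N9 carries an allyl group and the positive formal charge. N9 is double-bonded to the methylene carbon C6 and singly bonded to O4, which bears the negative formal charge. In the second reactant, C1 carries a propyl group, and C2 is the unsubstituted methylene end of the double bond. Partner A is `C=CC[N+:9](=[CH2:6])[O-:4]`, which bears O4, C6 and N9, and partner B is `[CH2:2]=[CH:1]CCC`, which bears C1 and C2. The step drawn here, read from left to right, is a 1,3-dipolar cycloaddition of a nitrone to an alkene.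

Two bonds form, C6-C2 and O4-C1. C6-N9 drops to a single bond, and C2-C1 drops to a single bond. The product ring holds five atoms: N9, C6, C2, C1 and O4.

The forecaster expected C6-C2 to be further along than O4-C1 at the transition state. It reasoned that C6 would be the electrophilic end of the dipole and that C2 would be the nucleophilic end of the alkene. It expected O4-C1 to trail slightly because of the propyl group on C1. It also expected the C6-C2 distance to be the shorter of the two distances. Its barrier should come from a balance: a reactive dipole should meet a mediocre alkene.

Now the transition state. The saddle point shows 2.18 Å for C6-C2 and 2.18 Å for O4-C1 at the transition state. The forecast of 2.15 Å for C6-C2 is 0.03 Å shorter than the calculated value and counts as a hit. On the oxygen side, the forecast of 2.26 Å for O4-C1 is 0.08 Å longer than the calculated value and counts as a hit.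

How far has each new bond come? For this question, the charges are IAO charges and the bond orders are of Wiberg's kind, in the IAO basis, at B3LYP-D3(BJ)/def2-SVP. The optimised structure has C6-C2 with a bond order of 0.39 at the transition state and O4-C1 with a bond order of 0.31. C6-C2 has covered 39% of the way to its product bond order, and O4-C1 has covered 33% of the way to its product bond order. The blind forecast that C6-C2 would be further along than O4-C1 at the transition state has the numbers leaning in its favour: they put C6-C2 ahead, though not by enough on every measure for a firm call. Inside the two partners stand C6-N9 with a bond order of 1.37 at the transition state, C2-C1 with a bond order of 1.55 and N9-O4 with a bond order of 1.22. On average the two forming bonds stand at 36% of their change in bond order, and the saddle point is early. The path runs in one stage, with a synchronicity of 0.91 at the transition state.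

Which partner gives electrons? The saddle point carries a net charge of -0.02 e on partner A at the transition state and a net charge of 0.02 e on partner B at the transition state.

How high is the climb? Here, what follows is electronic energy at ωB97M-V/def2-TZVP on geometries from B3LYP-D3(BJ)/def2-SVP in the gas phase, with each barrier counted from the separated molecules, wherever nothing else is named. The calculation arrives at a barrier that comes to 10.6 kcal/mol in electronic energy above the separated molecules at ωB97M-V/def2-TZVP//B3LYP-D3(BJ)/def2-SVP in the gas phase. The blind forecast of 14.0 kcal/mol for the barrier in electronic energy above the separated molecules at ωB97M-V/def2-TZVP//B3LYP-D3(BJ)/def2-SVP in the gas phase lies 3.4 kcal/mol over the calculated value.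

What does it cost to bend each partner into shape? The 13.8 kcal/mol of electronic energy to distort partner A, the 6.9 kcal/mol of electronic energy to distort partner B and the electronic interaction energy of -15.0 kcal/mol between them add up to the barrier of 5.7 kcal/mol in electronic energy above the separated molecules at B3LYP-D3(BJ)/def2-SVP in the gas phase.

Where does the step end? The ring of the product has C6-C2 measuring 1.54 Å at the product end of the path and O4-C1 measuring 1.45 Å. The step closes with a reaction energy that comes to -37.4 kcal/mol in electronic energy between the separate, relaxed molecules of the two sides at ωB97M-V/def2-TZVP//B3LYP-D3(BJ)/def2-SVP in the gas phase.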